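`CC[n:9]1[n:4][c:7](-c2cccc(F)c2)[o:5][c:1]1=O`

An ethyl group sits on N9 of `CC[n:9]1[n:4][c:7](-c2cccc(F)c2)[o:5][c:1]1=O`, a meta-fluorophenyl group on C7 and a carbonyl oxygen on C1, while N4 and O5 bear no group. The step as drawn is `CC[n:9]1[n:4][c:7](-c2cccc(F)c2)[o:5][c:1]1=O>>CC[N-:9][N+:4]#[C:7]c1cccc(F)c1.O=[C:1]=[O:5]`. The step drawn here, read from left to right, is a loss of carbon dioxide from a 1,3,4-oxadiazol-2(3H)-one to a nitrile imine. The reactant holds one five-membered ring, which runs through N9, N4, C7, O5 and C1 and closes by the bond from C1 to N9. Inside this ring, C7 is bonded to N4 and O5, and C1 is bonded to O5 and N9. No atom of the reactant carries a formal charge. Two ring bonds break in this step: C7-O5 and N9-C1. They stand apart in the ring, with O5 and C1 on one side of the cut and N9, N4 and C7 on the other, so the ring opens into two separate molecules. The piece made of C1, O5 and the carbonyl oxygen is carbon dioxide: C1-O5 rises to a double bond, and C1 now bears two double bonds, one to each oxygen. The other piece is the open chain `CC[N-:9][N+:4]#[C:7]c1cccc(F)c1`. In it C7-N4 rises to a triple bond, C7 bears the meta-fluorophenyl group, N4 bears a formal positive charge, and N9 bears the ethyl group and a formal negative charge. In this class one molecule passes through the saddle point; its barriers here are measured from the reactant at its lowest located minimum, at B3LYP-D3(BJ)/def2-SVP, gas phase, on that level's own geometries and harmonic frequencies. The energy that vibrations keep at absolute zero, the zero-point energy, differs between starting point and saddle point: that difference is added to the electronic barrier. This step's barrier: 55.2 kcal/mol in electronic energy, 52.1 kcal/mol with zero-point energy; the correction is -3.1 kcal/mol. 92 steps of the class are counted: their median correction is -3.3 kcal/mol, and four of five run from -3.6 kcal/mol to -3.0 kcal/mol; this step's correction lies inside that range. For a further step of the class: its electronic barrier less 3.3 kcal/mol, margin 0.3 kcal/mol: enough in at least four of five counted steps. On this step the rule predicts 51.9 kcal/mol, the calculation finds 52.1 kcal/mol, 0.2 kcal/mol away, inside the margin.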